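In the azide `N#CC[N:9]=[N+:3]=[N-:1]` the substituted nitrogen N9 carries a methylene group, and the cyano group stands on that methylene, so a single carbon lies between N9 and the cyano carbon. N3 is the central nitrogen of the azide chain and bears a formal positive charge. N1 is its terminal nitrogen, bears a formal negative charge and carries no substituent. In the alkyne `C1CC1[C:2]#[CH:7]` the two reacting atoms are the ends of a carbon-carbon triple bond. C2 carries the cyclopropyl group, a three-membered ring joined through one of its carbons, and C7 carries one hydrogen. Each partner therefore offers two ends, N9 and N1 on one side, C2 and C7 on the other, and two ways of pairing these ends can be drawn. The product `N#CC[n:9]1[n:3][n:1][cH:7][c:2]1C1CC1` shows one of them: N9 is bonded to C2, the alkyne carbon with the cyclopropyl group, and N1 is bonded to C7, the carbon with the hydrogen. N9-C2 and N1-C7 are the two new bonds, and they close a ring of five atoms, with three nitrogens in a row and two carbons. The cyanomethyl group on N9 and the cyclopropyl group on C2 end up on neighbouring ring atoms, and C7 keeps its hydrogen. Nothing leaves: the product holds every atom of the two reactants. The cyano group and the three-membered ring stand outside the list of bonds that change. Both new bonds belong to one step, with one saddle point on its path, and the question is how high that saddle point stands. Each number in a solvent rests on single points at the gas-phase geometries, in electronic energy at B3LYP-D3(BJ)/def2-SVP, and is set against the gas phase; the barrier is counted from the complex of the two partners; up to 0.5 kcal/mol counts as about the same. For this ring closure the calculation gives a barrier of 17.5 kcal/mol in the gas phase. In the conductor-like model acetonitrile raises the barrier by 1.3 kcal/mol and toluene raises it by 0.7 kcal/mol. In SMD acetonitrile raises the barrier by 0.9 kcal/mol and toluene lowers it by 0.1 kcal/mol: the second counts as about the same as in the gas phase. The two continuum models part most for toluene: SMD gives a barrier 0.8 kcal/mol lower than the conductor-like model. Charges are IAO charges. The labelled atoms are the three azide nitrogens N9, N3 and N1 and the two alkyne carbons C2 and C7; at them N9-C2 and N1-C7 form, and N3-N1 and C2-C7 drop in bond order. Signs aside, the labelled atoms bear 0.26 e less charge at the transition state than at the reactant end of the path. Of every 100 steps computed alike whose labelled atoms bear over 0.10 e less charge, signs aside, at the transition state, acetonitrile in the conductor-like model lowers the barrier in 31, leaves it about the same in 36 and raises it in 33: this step is one of the 33 with the higher barrier; in SMD acetonitrile raises this step's barrier.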